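Two bonds have to be made in `C1CC1[N+:6](=[CH2:8])[O-:2].C[C:3]#[C:7]C=O>>C[C:3]1=[C:7](C=O)[CH2:8][N:6](C2CC2)[O:2]1`: the methylene carbon C8 of one molecule forms the new bond C8-C7 to one alkyne carbon of the other molecule, and the oxygen O2 forms the new bond O2-C3 to the second alkyne carbon. The molecule that supplies C8 and O2 is a nitrone. Its nitrogen N6 carries a formal positive charge and a cyclopropyl ring, and it is double-bonded to C8, which bears two hydrogens and no other group. N6 is single-bonded to O2, which carries a formal negative charge. The other molecule is an alkyne with an aldehyde at one end: C7 bears the formyl group and C3 bears a methyl group. No bond breaks outright; C8-N6 drops to a single bond, and C7-C3 goes from a triple to a double bond. The product holds a new ring of five atoms, in which N6 and O2 have lost their formal charges, C8 is a methylene between N6 and C7, and O2 links N6 to C3. A card (a summary in numbers, counted over reactions of one class) of this reaction's class rests on 57 reactions that we have computed ourselves; each is, as drawn, a 1,3-dipolar cycloaddition of a nitrone to an alkyne; without exception they pair a nitrone with a disubstituted alkyne. The level is ωB97M-V/def2-TZVP//B3LYP-D3(BJ)/def2-SVP in the gas phase, the energies are electronic, and a barrier counts from the separated molecules. The barriers on the card centre on a median of 12.0 kcal/mol and, for eight of ten, stay between 6.5 kcal/mol and 14.5 kcal/mol. On its own members, one left out at a time, the card's estimate errs by 2.3 kcal/mol on the mean and stays within two kcal/mol for 61% of them. Made without this reaction, the estimate is 12.0 kcal/mol. This reaction's barrier from the calculation itself is 9.6 kcal/mol. This barrier lies inside the span in which eight of ten of the card's barriers lie. The estimate came out 2.4 kcal/mol too high, a miss about as large as the card's mean error of 2.3 kcal/mol. At the saddle point, in eight of ten of the card's reactions C8-C7 measures between 2.07 Å and 2.28 Å; the card's estimate is 2.20 Å, the calculated length 2.31 Å; in eight of ten of the card's reactions O2-C3 measures between 2.02 Å and 2.32 Å; the card's estimate is 2.12 Å, the calculated length 1.92 Å.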